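`C/[CH:4]=[CH:3]/[CH2:2][CH2:5]/[CH:9]=[CH:1]/[N+](=O)[O-]>>C[C@@H:4]([CH:3]=[CH2:2])[C@@H:1]([N+](=O)[O-])[CH:9]=[CH2:5]`

`C/[CH:4]=[CH:3]/[CH2:2][CH2:5]/[CH:9]=[CH:1]/C(N)=O>>C[C@@H:4]([CH:3]=[CH2:2])[C@@H:1](C(N)=O)[CH:9]=[CH2:5]`

Each of the two reactions drawn here, read from left to right, is a Cope rearrangement.

The single change between the two structures is the group on C1: a nitro group, joined through its nitrogen, in the nitro member, and a carbamoyl group, joined through its carbonyl carbon, in the carbamoyl member. Everything else is drawn alike. Each reactant is a diene: the double bonds C4-C3 and C9-C1 are linked through the methylene carbons C2 and C5, a methyl group stands on C4, and the varied group stands on C1. Along the chain the reacting atoms run C4, C3, C2, C5, C9, C1. The bond C4-C1 forms between the two ends of this run, and C2-C5, at its middle, breaks. In the same step C4-C3 and C9-C1 each drop to a single bond, and C3-C2 and C5-C9 each rise to a double bond. The varied group sits directly on a reacting atom: C1 is one end of the new bond. C4, the other end of that bond, carries the methyl group. In each product, C4 holds the methyl group and a vinyl group made of C3 and C2, and C1 holds the varied group and a vinyl group made of C9 and C5. Both C4 and C1 are stereocentres in the products as drawn.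

The two barriers have one kind of zero: the reactant at its lowest located minimum; the energies at both levels rest on the geometries optimised at B3LYP-D3(BJ)/def2-SVP; at 1.0 kcal/mol or less a gap counts as too close to call; all barriers here are electronic energies in the gas phase. The nitro member's barrier stands at 35.6 kcal/mol and the carbamoyl member's at 37.8 kcal/mol at B3LYP/def2-SVP; between the two lies a gap of 2.2 kcal/mol, the nitro member being the lower. At B3LYP-D3(BJ)/def2-SVP the barrier is 30.4 kcal/mol for the nitro member and 32.1 kcal/mol for the carbamoyl member; the nitro member's is the lower by 1.7 kcal/mol. The nitro member's barrier moves by -5.2 kcal/mol from B3LYP/def2-SVP to B3LYP-D3(BJ)/def2-SVP, the carbamoyl member's by -5.7 kcal/mol; the carbamoyl member's barrier less the nitro member's makes a gap of +2.2 kcal/mol before the change and of +1.7 kcal/mol after, a move of 0.5 kcal/mol. Across 249 counted pairs of 192 reactions in this class, a single barrier moves by a median of 2.7 kcal/mol, the gap of a pair by a median of 0.5 kcal/mol, signs left aside; eight of ten gaps keep within 0.9 kcal/mol; among the 152 pairs with a called gap at B3LYP/def2-SVP the order is the same at B3LYP-D3(BJ)/def2-SVP for 130, the other way round for 1 and too close to call for 21; this pair is among those counted. Should a further pair of this class come up, the gap at B3LYP-D3(BJ)/def2-SVP is usually found within 0.9 kcal/mol of the gap at B3LYP/def2-SVP; a barrier by itself moves by 2.7 kcal/mol in the median, at least twice as far as a gap (0.5 kcal/mol); none of these numbers says how accurate either level is. This pair's own move of the gap, 0.5 kcal/mol, lies within the 0.9 kcal/mol of eight in ten; the pair's order holds: the nitro member has the lower barrier at B3LYP/def2-SVP and at B3LYP-D3(BJ)/def2-SVP.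

How often such an estimate holds was counted on some computed cases of the class; for further cases it may hold less often.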